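`N#Cc1ccc(/[CH:7]=[CH:1]/[O:6][CH2:5][CH:9]=[CH2:2])cc1`

In the reactant, a para-cyanophenyl group sits directly on C7, one end of the C7-C1 double bond, and the cyano group stands para to the ring carbon that carries C7. C7 bears one hydrogen beside the aryl group. C1, the other end of that double bond, bears one hydrogen and the ether oxygen O6, and the aryl group and O6 are drawn trans across the bond. O6 links to C5, a methylene group, and C5 links to C9, which bears one hydrogen and is double-bonded to the methylene end C2. The reaction as drawn is `N#Cc1ccc(/[CH:7]=[CH:1]/[O:6][CH2:5][CH:9]=[CH2:2])cc1>>N#Cc1ccc([C@H:7]([CH2:2][CH:9]=[CH2:5])[CH:1]=[O:6])cc1`. As drawn, from left to right, this step is a Claisen-type [3,3]-sigmatropic rearrangement of an allyl vinyl or allyl aryl ether, sulfide or amine.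

The reactant is an ether in which O6 joins C1 of the vinyl unit to C5 of the allyl unit. The six atoms C7, C1, O6, C5, C9 and C2 are linked in an open chain, with C7 and C2 at its two ends and no bond between them. A new bond, C7-C2, forms between those ends, and O6-C5 breaks in the same step. C7-C1 drops to a single bond, and C1-O6 rises to a double bond. C9-C2 drops to a single bond, and C5-C9 rises to a double bond. No bond of the aryl ring or the cyano group changes. At the saddle point the reacting atoms form a ring of six atoms in a chair shape. The product is an aldehyde: C1 now bears O6 as its carbonyl oxygen, C7 is a stereocentre drawn as one enantiomer and bears the new bond to C2, and C5 is the methylene end of a new terminal double bond to C9.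

Barriers from the reactant at its lowest located minimum, in electronic energy, in the gas phase, on geometries optimised at B3LYP-D3(BJ)/def2-SVP. 30.7 kcal/mol at B3LYP/def2-SVP, 26.7 kcal/mol at B3LYP-D3(BJ)/def2-SVP: this step's barrier moves by -4.0 kcal/mol between the two. Over 2,091 steps of the class, computed alike, that change has a median of -3.3 kcal/mol; its middle eight tenths run from -5.2 kcal/mol to -1.6 kcal/mol: this step lies inside that span. For a next step of this class computed alike: add the class's median to the barrier at B3LYP/def2-SVP and allow for 1.9 kcal/mol: so near the sum came to the barrier at B3LYP-D3(BJ)/def2-SVP in eight of ten or more of these steps. On this step itself 30.7 kcal/mol with the median added gives 27.4 kcal/mol, 0.7 kcal/mol from the 26.7 kcal/mol at B3LYP-D3(BJ)/def2-SVP: within that allowance.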